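`C=C(C)[N:7](N)[O:3][CH3:8]`

Start with the groups on the reacting atoms, as drawn: N7 carries an amino group and an alkenyl group, and its remaining single bond runs to O3, which bears the methyl carbon C8: `C=C(C)[N:7](N)[O:3][CH3:8]>>C=C(C)[N+:7](N)([O-:3])[CH3:8]`. In this step, as in every member of its class, a carbon-nitrogen bond forms and a carbon-oxygen bond breaks; the members are steps that start from one molecule, all from two public data sets and recomputed here. The sorting looks at the changing bonds and at which of them share an atom, at nothing beyond in the molecule; the members hold up to 10 non-hydrogen atoms.

What is the reactant, then? It is an open chain built around N7, and none of its atoms carries a formal charge. Look at the carbon neighbour of N7: it holds a methylene end by a double bond and also a methyl group of its own. That methyl group is a different one from C8, and you need to keep the two apart. C8 has three hydrogens, and O3 is its one non-hydrogen neighbour. Which bonds change? You have two to watch: C8-O3 breaks and C8-N7 forms, and the atom they share is C8. What is new in the product? With the new bond C8-N7, N7 bears a formal positive charge, and O3, now bound to N7 alone, bears a formal negative charge.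

The two barriers are taken from the minimum at the reactant end of the path; one level serves throughout, B3LYP-D3(BJ)/def2-SVP, for geometries and harmonic frequencies too; free energies are for an ideal gas at 1 atm, 298.15 K; in this class one molecule passes through the saddle point. The Gibbs free energy of activation is the electronic barrier plus the changes in zero-point energy and thermal enthalpy, plus the entropy term, which is minus the temperature times the change in entropy. This step's barrier: 73.2 kcal/mol in electronic energy, 72.0 kcal/mol in free energy; the correction is -1.2 kcal/mol. Four in five of 111 counted steps of the class show a correction from -2.4 kcal/mol to -0.5 kcal/mol, median -1.6 kcal/mol; this step's correction lies inside that range. A margin of 1.1 kcal/mol around the electronic barrier less 1.6 kcal/mol took in at least four in five of these steps: keep it for a further step. On this step the rule predicts 71.6 kcal/mol, the calculation finds 72.0 kcal/mol, 0.4 kcal/mol away, inside the margin.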